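How does the step `C[N:9](C)[C:2]#N.N/[N:6]=[CH:3]/N>>C[N:9](C)[N:6](N)[CH:3](N)[C:2]#N` run along its path, and how high is its barrier?

C2 is the carbon of the cyano group and is bonded to N9, which carries two methyl groups. In the partner, C3 bears an amino group and one hydrogen and is doubly bonded to N6, which bears a second amino group. The drawn structures show which bonds change: C2-C3 forms, N9-N6 forms, N9-C2 breaks, and C3-N6 drops to a single bond. The dimethylamino group thus moves from C2 to N6, and C2 ends up on C3. The reacting atoms N9, C2, C3 and N6 make up a ring of four atoms at the transition state.

From these structures the forecaster reasoned that N9 should donate its lone pair into the cyano group. That donation would make N9-C2 reluctant to break, and it should also dampen the pull of C2 on C3. The forecaster thought that C3 would be a poor nucleophile at carbon and that N6 would be a weak electrophile. It judged that the saturated product would give the step only a weak thermodynamic pull. The forecaster concluded that the barrier should stand above those of typical polar additions. Along the path, N9 was expected to begin bonding to N6 before N9-C2 had loosened. The forecaster argued that the rupture of N9-C2 should be the costly event and should lag. It pictured two distinguishable stages, association at N9-N6 and then rupture of N9-C2 with C2-C3 closing. The transition state should lie roughly midway, with partial bonds everywhere.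

The level is B3LYP-D3(BJ)/def2-SVP in the gas phase and the energies are given in electronic energy, unless something else is named; a barrier is counted from the complex of the two partners. Charges are IAO charges and bond orders are Wiberg bond orders in the IAO basis. The bonds to follow are C2-C3, N9-N6 and N9-C2. 26% into the stretch of the path in which the bonds change, the electronic energy at B3LYP-D3(BJ)/def2-SVP in the gas phase stands at 58.7 kcal/mol above the complex of the two partners; C2-C3 is 1.76 Å long (bond order 0.56), N9-N6 is 2.44 Å long (0.07), N9-C2 is 1.42 Å long (0.97).

Where does the transition state lie? The transition state comes at 56% of the stretch of the path in which the bonds change. Its height comes out as a 71.2 kcal/mol barrier in electronic energy above the complex of the two partners at ωB97M-V/def2-TZVP//B3LYP-D3(BJ)/def2-SVP in the gas phase. The path's own figure is a 66.5 kcal/mol barrier in electronic energy above the complex of the two partners at B3LYP-D3(BJ)/def2-SVP in the gas phase. The blind forecast of 40.0 kcal/mol for the barrier in electronic energy above the complex of the two partners at B3LYP-D3(BJ)/def2-SVP in the gas phase was 26.5 kcal/mol too low. The blind forecast that the transition state would be central holds: the three forming and breaking bonds have made 57% of their change in bond order at the transition state, on average: by that measure (under 40% early, over 60% late) it is central; where it lies on the way, in per cent of the stretch, is another measure.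

Do the bonds change together or one after the other? Along the path C2-C3 changes before N9-N6. The forecast that association at N9-N6 would come before the closing of C2-C3 does not hold. The blind forecast that N9-N6 would change before N9-C2 along the path stays open: the calculation does not settle it. On the form of the path, the forecast that the path would run in two stages does not hold: the path has a single stage.

Now N9-C2 and N9-N6 once more. 97% into the stretch of the path in which the bonds change, the electronic energy at B3LYP-D3(BJ)/def2-SVP in the gas phase stands at 41.0 kcal/mol above the complex of the two partners; C2-C3 is 1.48 Å long (bond order 0.98), N9-N6 is 1.47 Å long (0.93), N9-C2 is 2.06 Å long (0.16). The point at 97% of that stretch is not the path's end: its energy stands 19.4 kcal/mol above the minimum at the product end of the path. The whole step comes with a 21.6 kcal/mol reaction energy in electronic energy between the minima at the two ends of the path at B3LYP-D3(BJ)/def2-SVP in the gas phase. At this level the step is uphill, and so less favourable than the forecast of a weak thermodynamic pull implied.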